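`Cl/[CH:1]=[CH:2]/[CH:7]=[CH2:6].NC(=O)[CH:5]=[CH2:8]`

Two bonds have to be made, C6-C8 and C1-C5, and none has to be broken outright. The diene `Cl/[CH:1]=[CH:2]/[CH:7]=[CH2:6]` carries its chlorine on C1 and ends in the methylene carbon C6. The alkene partner `NC(=O)[CH:5]=[CH2:8]` carries the amide group on C5 and ends in the methylene carbon C8. As drawn, C6-C7 drops to a single bond, C2-C1 drops to a single bond and C8-C5 drops to a single bond, while C7-C2 rises to a double bond. The product `NC(=O)[C@H:5]1[C@@H:1](Cl)[CH:2]=[CH:7][CH2:6][CH2:8]1` is a cyclohexene in which the chlorine-bearing C1 and the amide-bearing C5 are neighbours.

At the saddle point the reacting atoms form a ring of six atoms; the diene is s-cis and the approach is endo. This saddle point and the minima on both sides were optimised at B3LYP-D3(BJ)/def2-SVP in the gas phase, and every other level discussed is a single point on those structures. What this case can show is limited to four levels and one saddle point. How does the barrier differ once the energy is evaluated at another level? What does the dispersion term contribute?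

A convention is needed before any energy is quoted: barriers are counted from the separated molecules; unless something else is named they are given in electronic energy, in the gas phase, at B3LYP-D3(BJ)/def2-SVP.

The dispersion term is taken up as the opening item: at B3LYP-D3(BJ)/def2-SVP, in electronic energy, the D3(BJ) dispersion term lowers the barrier, counted from the separated molecules, by 10.9 kcal/mol. Turning to the other basis set with the same parent method, in electronic energy in the gas phase, the change from B3LYP-D3(BJ)/def2-SVP to B3LYP/6-31G(d)//B3LYP-D3(BJ)/def2-SVP raises the barrier, counted from the separated molecules, by 11.2 kcal/mol (this shift includes the effect of dropping the dispersion correction). For the remaining level, in electronic energy in the gas phase, the change from B3LYP-D3(BJ)/def2-SVP to M06-2X/def2-TZVP//B3LYP-D3(BJ)/def2-SVP raises the barrier, counted from the separated molecules, by 6.2 kcal/mol.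

The barriers themselves come next, with the geometry's own level opening the list: the optimised structures yield a barrier in electronic energy above the separated molecules at B3LYP-D3(BJ)/def2-SVP in the gas phase that comes to 8.8 kcal/mol. The single point with the dispersion term removed has a barrier in electronic energy above the separated molecules at B3LYP/def2-SVP//B3LYP-D3(BJ)/def2-SVP in the gas phase that comes to 19.6 kcal/mol. With the other basis set the calculation finds a barrier in electronic energy above the separated molecules at B3LYP/6-31G(d)//B3LYP-D3(BJ)/def2-SVP in the gas phase that comes to 20.0 kcal/mol. The remaining single point returns a barrier in electronic energy above the separated molecules at M06-2X/def2-TZVP//B3LYP-D3(BJ)/def2-SVP in the gas phase that comes to 15.0 kcal/mol.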